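`C[B:3](c1ccccc1)[CH2:9][C:2]#[N:1]`

Boron atom B3 carries a methyl group, a phenyl group and the methylene carbon C9. C9 bears two hydrogens and is bonded to C2, the carbon of a cyano group, and C2 is triply bonded to the terminal nitrogen N1. The cyano group therefore sits on the carbon next to boron, and N1 stands three bonds away from B3 along the chain B3, C9, C2, N1. The reaction as drawn is `C[B:3](c1ccccc1)[CH2:9][C:2]#[N:1]>>C[B:3](c1ccccc1)[N:1]=[C:2]=[CH2:9]`. The step drawn here, read from left to right, is a 1,3 shift of boron from carbon to nitrogen in alpha-boryl nitriles. One bond forms, B3-N1, and one breaks, B3-C9. The methyl and phenyl groups stay on B3 in both structures, so boron has three substituents on each side, with nitrogen in the place of carbon. In the drawn product C9 is doubly bonded to C2, and C2 is doubly bonded to N1: C9-C2 rises to a double bond, and C2-N1 goes from a triple bond to a double bond. The chain keeps its atoms in the same sequence, C9, C2, N1, and only boron changes its place on it.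

For the numbers that follow, unless the sentence names something else, read every energy as electronic energy at B3LYP-D3(BJ)/def2-SVP in the gas phase and every barrier as measured from the minimum at the reactant end of the path. Bond orders are Wiberg bond orders in the IAO basis. The atoms to look at along the path are B3, N1 and C9. How far does boron stand from N1 and from C9 near the start of the stretch in which the bonds change? The point at 2% of the stretch of the path in which the bonds change has an electronic energy at B3LYP-D3(BJ)/def2-SVP in the gas phase of 9.8 kcal/mol above the minimum at the reactant end of the path, with 2.70 Å for B3-N1 (bond order 0.10), 1.61 Å for B3-C9 (0.88). Where does the transition state lie? The transition state is reached at 47% of the stretch of the path in which the bonds change. How high does the path reach there? The saddle point carries a 27.8 kcal/mol barrier in electronic energy above the minimum at the reactant end of the path at B3LYP-D3(BJ)/def2-SVP in the gas phase. Beside it stands a 27.1 kcal/mol barrier in electronic energy above the minimum at the reactant end of the path at ωB97M-V/def2-TZVP//B3LYP-D3(BJ)/def2-SVP in the gas phase. Is the transition state early, central or late? Early or late is judged here by the bond orders: on average the two forming and breaking bonds have come 53% of their way at the transition state (early under 40%, late over 60%), which makes it central; the place on the way, in per cent of the stretch, is a second measure. The path has a single stage. What distances separate B3 from N1 and from C9 at the other end of the stretch? The point at 99% of the stretch of the path in which the bonds change has an electronic energy at B3LYP-D3(BJ)/def2-SVP in the gas phase of 9.9 kcal/mol above the minimum at the reactant end of the path, with 1.48 Å for B3-N1 (bond order 0.99), 3.14 Å for B3-C9 (0.03). The point at 99% of that stretch is not the path's end: its energy stands 17.2 kcal/mol above the minimum at the product end of the path. The step has a reaction energy that comes to -7.3 kcal/mol in electronic energy between the minima at the two ends of the path at B3LYP-D3(BJ)/def2-SVP in the gas phase.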